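I start at the reactant end of the path, with the two molecules drawn side by side. On the left is the allylboronate `C=CCB1OCCO1`, labelled `C1CO[B:2]([CH2:1][CH:3]=[CH2:8])O1`. Boron, B2, sits in a five-membered ring with two oxygens and two carbons. Its one open-chain group starts at the methylene carbon C1, which is joined to C3, and C3 is double-bonded to the terminal carbon C8. On the right is acrolein, `C=CC=O`, labelled `C=C[CH:6]=[O:7]`. Its aldehyde carbon C6 is double-bonded to O7 and carries a vinyl group.

Now I jump to the drawing of the product, `C=CC[C@H](C=C)OB1OCCO1`, labelled `C=C[C@@H:6]([CH2:8][CH:3]=[CH2:1])[O:7][B:2]1OCCO1`, and compare atom by atom. The ring around boron is still there, but boron now holds O7 in place of C1. C6 carries its hydrogen, the vinyl group, O7 and C8. The three-carbon unit is attached through the opposite end from the one that held boron, and C1 has become the terminal carbon of a double bond.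

Written out bond by bond, C8-C6 forms, B2-O7 forms and C1-B2 breaks, so two bonds form and one breaks. C3-C1 rises to a double bond, while C8-C3 and O7-C6 each drop to a single bond. In the calculation, the reacting atoms at the transition state form a ring of six atoms, in the shape of a boat.

Anyone planning to use this step has three questions. Where on the path does the transition state lie? How high is it? And do the bonds change together or one after the other? Two conventions are needed for reading the answers. Barriers are counted from the complex of the two partners; unless something else is named they are given in electronic energy, in the gas phase, at B3LYP-D3(BJ)/def2-SVP. The bond orders are of Wiberg's kind, in the IAO basis.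

Three distances are worth watching along the way: the two carbons C8 and C6, boron and the aldehyde oxygen O7, and boron and C1. Here is where those atoms stand at a point on the climb. 24% into the stretch of the path in which the bonds change, the electronic energy at B3LYP-D3(BJ)/def2-SVP in the gas phase stands at 11.6 kcal/mol above the complex of the two partners; C8-C6 is 3.04 Å long (bond order 0.03), B2-O7 is 1.82 Å long (0.41), C1-B2 is 1.63 Å long (0.88).

Next, go to the top of the path and look at the same three pairs of atoms in the ring. The transition state comes at 65% of the stretch of the path in which the bonds change, and judged by how far the bond changes have come, the transition state is central. 65% into the stretch of the path in which the bonds change, the electronic energy at B3LYP-D3(BJ)/def2-SVP in the gas phase stands at 17.3 kcal/mol above the complex of the two partners; C8-C6 is 2.25 Å long (bond order 0.33), B2-O7 is 1.50 Å long (0.78), C1-B2 is 1.82 Å long (0.59).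

The height of this top is the figure a planner asks for. The calculation puts the climb at a 17.3 kcal/mol barrier in electronic energy above the complex of the two partners at B3LYP-D3(BJ)/def2-SVP in the gas phase. Right beside it stands a 21.9 kcal/mol barrier in electronic energy above the complex of the two partners at ωB97M-V/def2-TZVP//B3LYP-D3(BJ)/def2-SVP in the gas phase.

That leaves the sequence of events around the ring. The path has a single stage. Where does each of the three bonds reach the middle of its change? B2-O7 reaches half of its change at 44% of the stretch of the path in which the bonds change; C8-C6 reaches half of its change at 71% of that stretch; C1-B2 reaches half of its change at 71% of that stretch. Set side by side, along the path B2-O7 changes before C8-C6, and along the path C1-B2 lags behind B2-O7.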